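`C[C:2]1(C)C[C:5]1(N)[O:6][C:4](=O)O`

Bonds to track for my own later use: C2-C4 forms, C5-C2 breaks, C4-O6 breaks, and C5-O6 rises to a double bond. Everything else is a spectator.

The reactant is `C[C:2]1(C)C[C:5]1(N)[O:6][C:4](=O)O`. It has a three-membered carbon ring. C2 is the ring carbon with the two methyl groups. C5 is the ring carbon that carries the amino group and O6. O6 links C5 to C4, the carbon of the carbonic acid unit, which also bears a carbonyl oxygen and a hydroxyl group. The product is `C[C:2](C)(C[C:5](N)=[O:6])[C:4](=O)O`. There the small ring is gone, C4 sits directly on C2 as a carboxylic acid carbon, and C5 with O6 and the amino group is a primary amide, joined to C2 through the methylene carbon.

So the net event is a shift of C4 from O6 to C2. The reacting atoms C2, C5, O6 and C4 make a ring of four atoms at the transition state.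

Questions to carry along the path. Where in the stretch of bond changes does the transition state lie? How high is it? Which of the bonds has come further there? Does the path have any intermediate stop?

Conventions, said once. For the energies, energies are given in electronic energy at B3LYP-D3(BJ)/def2-SVP in the gas phase, unless something else is named, and a barrier is counted from the minimum at the reactant end of the path. For the bonding numbers, by bond order is meant the Wiberg bond order in the IAO basis, by charge the IAO charge.

On the overall form of the profile, the path has a single stage.

Now to the top of the profile. What to look at there is the four-atom ring: the distance from C4 to C2, the state of the ring bond C5-C2, and the hold that O6 still has on C4. In the calculation, 48% into the stretch of the path in which the bonds change, the electronic energy at B3LYP-D3(BJ)/def2-SVP in the gas phase stands at 52.3 kcal/mol above the minimum at the reactant end of the path; C2-C4 is 2.23 Å long (bond order 0.32), C5-C2 is 2.08 Å long (0.27), C4-O6 is 1.46 Å long (0.78).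

As for location, the transition state lies at 48% of the stretch of the path in which the bonds change, and judged by how far the bond changes have come, the transition state is central.

For the height, the path's own level gives a 52.3 kcal/mol barrier in electronic energy above the minimum at the reactant end of the path at B3LYP-D3(BJ)/def2-SVP in the gas phase. The single-point check on the same geometry yields a 57.0 kcal/mol barrier in electronic energy above the minimum at the reactant end of the path at ωB97M-V/def2-TZVP//B3LYP-D3(BJ)/def2-SVP in the gas phase.

Which bond has come further at that point? For the ring bond against the new bond, at the transition state, C5-C2 is further along than C2-C4. For the ring bond against the bond from oxygen to carbon, at the transition state, C4-O6 is less advanced than C5-C2.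

The halfway marks of the three bonds are worth noting too. C5-C2 reaches half of its change at 38% of the stretch of the path in which the bonds change. C2-C4 reaches half of its change at 55% of that stretch. C4-O6 reaches half of its change at 62% of that stretch.

The remaining thing to check is the product end of the stretch. Look at the same three distances again, and at where the energy stands relative to the starting minimum. At that end, 98% into the stretch of the path in which the bonds change, the electronic energy at B3LYP-D3(BJ)/def2-SVP in the gas phase stands at 0.7 kcal/mol below the minimum at the reactant end of the path; C2-C4 is 1.66 Å long (bond order 0.87), C5-C2 is 2.29 Å long (0.02), C4-O6 is 2.07 Å long (0.11).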